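`CC(=O)O/[CH:6]=[CH:4]/[CH:3]=[CH2:1].NC(=O)[CH:8]=[CH2:5]`

Six carbon atoms, C1, C3, C4, C6, C8 and C5, make up the ring of reacting atoms at the saddle point of this cycloaddition. Four of them come from the diene `CC(=O)O/[CH:6]=[CH:4]/[CH:3]=[CH2:1]`, which carries an acetoxy group on C6 and reacts in its s-cis form. The other two come from the alkene `NC(=O)[CH:8]=[CH2:5]`, whose primary amide group stands on C8. The drawn structures fix the bookkeeping. C1-C5 forms and C6-C8 forms. C1-C3, C4-C6 and C5-C8 each drop to a single bond, while C3-C4 rises to a double bond. The outcome is the cyclohexene `CC(=O)O[C@H:6]1[CH:4]=[CH:3][CH2:1][CH2:5][C@@H:8]1C(N)=O`, with the acetoxy-bearing C6 and the amide-bearing C8 as neighbouring stereocentres; the saddle point treated here is the exo one.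

The saddle point and the minima on both sides of it were optimised at B3LYP-D3(BJ)/def2-SVP in the gas phase, and every other level enters as a single point on those structures. Two questions are then open for this one case. How high is the climb at each of the three levels? And how many kilocalories per mole separate the value at the geometry's own level from each of the other values? On conventions, what follows is electronic energy at B3LYP-D3(BJ)/def2-SVP in the gas phase wherever nothing else is named, with each barrier counted from the separated molecules.

At the level of the optimisation itself, the calculation finds a barrier of 9.9 kcal/mol in electronic energy above the separated molecules at B3LYP-D3(BJ)/def2-SVP in the gas phase. With the other basis set of this study the result is a barrier of 9.6 kcal/mol in electronic energy above the separated molecules at B3LYP-D3(BJ)/6-31G(d)//B3LYP-D3(BJ)/def2-SVP in the gas phase. The third level yields a barrier of 17.3 kcal/mol in electronic energy above the separated molecules at ωB97M-V/def2-TZVP//B3LYP-D3(BJ)/def2-SVP in the gas phase.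

The energy of the whole step is treated in the same order. The geometry's own level gives a reaction energy in electronic energy between the separate, relaxed molecules of the two sides at B3LYP-D3(BJ)/def2-SVP in the gas phase that comes to -49.2 kcal/mol. Next comes a reaction energy in electronic energy between the separate, relaxed molecules of the two sides at B3LYP-D3(BJ)/6-31G(d)//B3LYP-D3(BJ)/def2-SVP in the gas phase that comes to -49.3 kcal/mol. The third entry is a reaction energy in electronic energy between the separate, relaxed molecules of the two sides at ωB97M-V/def2-TZVP//B3LYP-D3(BJ)/def2-SVP in the gas phase that comes to -49.9 kcal/mol.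

There remain the shifts of the barrier against the geometry's own level. Set against B3LYP-D3(BJ)/def2-SVP, B3LYP-D3(BJ)/6-31G(d)//B3LYP-D3(BJ)/def2-SVP moves the barrier, counted from the separated molecules, by 0.3 kcal/mol, which counts as about the same, both in electronic energy in the gas phase. Set against B3LYP-D3(BJ)/def2-SVP, ωB97M-V/def2-TZVP//B3LYP-D3(BJ)/def2-SVP raises the barrier, counted from the separated molecules, by 7.4 kcal/mol, both in electronic energy in the gas phase.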